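Which bonds change when this ether becomes its ketone, and what does the calculation give for the barrier of the step?

Read the groups off the drawing: `C1CCC([C:8]([O:6][CH2:9][CH:5]=[CH2:1])=[CH2:2])C1>>C1CCC([C:8](=[O:6])[CH2:2][CH2:1][CH:5]=[CH2:9])C1`.

As drawn, from left to right, this step is a Claisen-type [3,3]-sigmatropic rearrangement of an allyl vinyl or allyl aryl ether, sulfide or amine.

In the reactant, C8 bears a cyclopentyl group, a ring of five carbons, and stands between O6 and C2, with a double bond to C2. C2 is a terminal methylene with two hydrogens. O6 is the ether oxygen, and its other partner is C9, a methylene carbon. C9 is joined to C5, which has one hydrogen and a double bond to C1, the other terminal methylene. The product is a ketone with C8 as its carbonyl carbon, bearing the cyclopentyl group and a four-carbon chain that runs C2, C1, C5, C9. The new carbon-carbon bond C2-C1 forms and O6-C9 breaks. C8-O6 rises to a double bond, and C9-C5 rises to a double bond as well. C2-C8 drops to a single bond, and C5-C1 drops to a single bond.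

The geometries are those optimised in the gas phase, and a solvent model enters by single-point energies on them; the level is B3LYP-D3(BJ)/def2-SVP throughout, and the kind of energy is electronic; as its zero a barrier has the reactant at its lowest located minimum. For this step a barrier of 27.5 kcal/mol in the gas phase stands beside one of 26.8 kcal/mol in a conductor-like polarizable continuum model of toluene: a change of -0.7 kcal/mol. Across the 2,229 steps counted in this class, the same change of medium shifts the barrier by -0.6 kcal/mol in the median, and by -1.1 kcal/mol to -0.1 kcal/mol in eight of ten; this step, itself counted, lies within that span. For a further step that belongs to this class, take 0.6 kcal/mol off the value in the gas phase, and the result estimates that step's barrier in the conductor-like model of toluene, plus or minus 0.5 kcal/mol, the span's greatest distance from the median; what the margin covers is the shift's spread among the counted steps, not a model's error; with 0.5 kcal/mol of margin on 0.6 kcal/mol, eight cases of ten share the sign of the shift, while its size runs from -1.1 kcal/mol to -0.1 kcal/mol. Taking this step as the case, 27.5 kcal/mol less 0.6 kcal/mol is 26.9 kcal/mol, and the calculation in the conductor-like model of toluene has 26.8 kcal/mol, and that leaves 0.1 kcal/mol, inside the margin; had nothing been taken off, 0.7 kcal/mol would lie between the two.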